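`[CH:5]#[N+:4][NH-:9].C[C:8](C)=[CH:3]CC#N`

Notes on this step. Two bonds have to be made: C5-C3 and N9-C8. Nothing is drawn as breaking outright, but C3-C8 drops to a single bond, and C5-N4 goes from the triple bond on the left to a double bond on the right. N4-N9 is drawn single on both sides.

The whole step as drawn: `[CH:5]#[N+:4][NH-:9].C[C:8](C)=[CH:3]CC#N>>C[C:8]1(C)[NH:9][N:4]=[CH:5][C@@H:3]1CC#N`.

As drawn, from left to right, this step is a 1,3-dipolar cycloaddition of a nitrile imine to an alkene.

Reading the left side atom by atom. In `[CH:5]#[N+:4][NH-:9]` the chain runs C5, N4, N9: C5 carries one hydrogen and is triply bonded to N4, N4 has the formal plus charge, and N9 carries one hydrogen and the formal minus charge. In `C[C:8](C)=[CH:3]CC#N` the double bond sits between C8 and C3. C8 carries two methyl groups, and C3 carries one hydrogen and a methylene group that leads on to the cyano group.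

On the right, `C[C:8]1(C)[NH:9][N:4]=[CH:5][C@@H:3]1CC#N` has a five-membered ring. Going round it, C8 is joined to N9, N9 to N4, N4 to C5, C5 to C3, and C3 back to C8. C8 keeps both methyl groups, C3 keeps its side chain with the cyano group, and N9 keeps its hydrogen. Each end of the three-atom chain ends up on one alkene carbon: C5 on C3, N9 on C8.

Conventions for these notes: unless something else is named, an energy here is an electronic energy at B3LYP-D3(BJ)/def2-SVP in the gas phase and a barrier is counted from the complex of the two partners. Also, by bond order is meant the Wiberg bond order in the IAO basis.

Now along the path, starting from the reactant end. The atoms to watch are C5 and C3, then N9 and C8. At 4% of the stretch of the path in which the bonds change, the electronic energy at B3LYP-D3(BJ)/def2-SVP in the gas phase is 9.3 kcal/mol above the complex of the two partners, with C5-C3 at 2.63 Å (bond order 0.06), N9-C8 at 2.66 Å (0.06).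

How high is the barrier? The calculation gives a 14.5 kcal/mol barrier above the complex of the two partners, in electronic energy at B3LYP-D3(BJ)/def2-SVP in the gas phase. Right beside it stands a 16.2 kcal/mol barrier above the complex of the two partners, in electronic energy at ωB97M-V/def2-TZVP//B3LYP-D3(BJ)/def2-SVP in the gas phase.

Where does the transition state lie? 32% of the stretch of the path in which the bonds change lies before the transition state.

How far have the bond changes come there? Judged by how far the bond changes have come at the transition state, 25% on average (under 40% early, over 60% late), the transition state is early; the per cent of the stretch says where it lies on the way, which is another measure.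

The path has a single stage.

Back to C5 and C3, and to N9 and C8: at 99% of the stretch of the path in which the bonds change, the electronic energy at B3LYP-D3(BJ)/def2-SVP in the gas phase is 41.0 kcal/mol below the complex of the two partners, with C5-C3 at 1.55 Å (bond order 0.97), N9-C8 at 1.69 Å (0.87).

From the point at 99% of that stretch the energy has 11.1 kcal/mol yet to fall to the minimum at the product end of the path.

The whole step comes out with a reaction energy that comes to -52.1 kcal/mol between the minima at the two ends of the path, in electronic energy at B3LYP-D3(BJ)/def2-SVP in the gas phase.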